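`COC(OC)/C(C)=[C:5]1\[CH2:4][C:8](=O)[O:9]1`

Two bonds have to be broken here, C4-C8 and O9-C5, and two have to be made double, C4-C5 and C8-O9: `COC(OC)/C(C)=[C:5]1\[CH2:4][C:8](=O)[O:9]1>>COC(OC)C(C)=[C:5]=[CH2:4].O=[C:8]=[O:9]`.

The step drawn here, read from left to right, is a loss of carbon dioxide from a 4-alkylidene beta-lactone to an allene.

What does the reactant hold? Its core is a four-membered ring, and the ring runs C5, C4, C8, O9 and back to C5. C4 is a methylene carbon with two hydrogens, set between C5 and C8. C8 is a carbonyl carbon: besides C4 and O9 it bears a doubly bonded oxygen outside the ring. O9 is the ring oxygen, joined to C8 on one side and to C5 on the other.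

What sits at C5? Its third partner is a carbon outside the ring, bound to C5 by a double bond. That outer carbon carries a methyl group and a dimethoxymethyl group, which is one carbon bearing a hydrogen and two methoxy groups. Neither group has a bond that changes in the reaction as drawn.

Where do the two broken bonds lie in the ring? C4-C8 and O9-C5 are opposite sides of it. The other two sides, C4-C5 and C8-O9, stay joined, and the ring is cut into two separate pieces.

What is new in each piece? In `[CH2:4]=[C:5]=C(C)C(OC)OC`, C5 stands between two double bonds, one to the methylene end C4 and one to the carbon with the methyl and dimethoxymethyl groups. In `O=[C:8]=[O:9]`, C8 bears two double bonds to oxygen, one of them to O9.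

Counted from the reactant at its lowest located minimum: electronic energies, gas phase, geometries from B3LYP-D3(BJ)/def2-SVP throughout. From M06-2X/def2-TZVP to ωB97M-V/def2-TZVP this step's barrier goes from 51.8 kcal/mol to 50.9 kcal/mol: by -0.9 kcal/mol. Over 39 steps of the class, computed alike, that change has a median of -1.1 kcal/mol; its middle eight tenths run from -1.4 kcal/mol to -0.8 kcal/mol: this step lies inside that span. The barrier at M06-2X/def2-TZVP with the class's median added came within 0.3 kcal/mol of the barrier at ωB97M-V/def2-TZVP in eight of ten or more of these steps: allow for as much on a next step of the class. On this step itself 51.8 kcal/mol with the median added gives 50.7 kcal/mol, 0.2 kcal/mol from the 50.9 kcal/mol at ωB97M-V/def2-TZVP: within that allowance; without the median added the miss is 0.9 kcal/mol; this step is itself among the 39 steps counted.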